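What the forecaster could see was the drawn reaction, `C[C@H]1C[C@@:1]2(O)[CH2:4][C@@H:9]12>>C[C@H]1C[C:1](O)=[CH:4][CH2:9]1`, the bonds that change, and the method to be used. What it could not see was any energy, any length or any other number from the calculation.

The structures themselves tell a good deal. The starting material `C[C@H]1C[C@@:1]2(O)[CH2:4][C@@H:9]12` is a cyclopropanol fused to a four-membered ring. The small ring is made of C1, C4 and C9, and C1 carries the hydroxyl group. On the way to the enol `C[C@@H]1[CH2:9][CH:4]=[C:1](O)C1`, C1-C9 breaks and the small ring is gone. The hydrogen H4 leaves C4, so C4-H4 breaks, and it lands on C9, so C9-H4 forms. C1-C4 rises to a double bond. A methyl group sits elsewhere on the starting material's four-membered ring.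

The forecaster reasoned that the ring bond would have to be close to severed before H4 could bridge across to the receiving carbon. It thought that this should make the opening costly. Two features were expected to ease it. The forecaster argued that the hydroxyl group should support the character developing at C1 and pull toward the enol. It reasoned that the ring fusion should let the cleavage give back extra energy. The methyl group was expected to matter hardly at all. The forecaster concluded that the barrier should still be large, though eased by these two features.

On geometry, the forecaster pictured C9 swinging away from C1 before the hydrogen could move. The ring bond should then be very long at the saddle point, while the bond from C4 to the migrating hydrogen should be stretched to a middling degree. With the cleavage almost done and the hydrogen in transit, the forecaster judged that the transition state would sit late.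

Now to the computed saddle point, where the reacting atoms form a ring of four atoms. The hydrogen comes up for inspection to begin with. In the starting material the optimised structure has C4-H4 measuring 1.09 Å at the reactant end of the path, and at the top of the path it has C4-H4 measuring 1.40 Å at the transition state. The forecast of 1.35 Å for C4-H4 came out 0.05 Å too short, which counts as a hit. On the receiving side the calculation finds C9-H4 measuring 1.23 Å.

Then the ring bond. It starts with C1-C9 measuring 1.52 Å at the reactant end of the path, and the saddle point shows C1-C9 measuring 1.56 Å at the transition state. For this distance, the forecast of 2.35 Å for C1-C9 came out 0.79 Å too long.

How far has each bond come in terms of bonding? A word on the bookkeeping: the charges are IAO charges and the bond orders are of Wiberg's kind, in the IAO basis, at B3LYP-D3(BJ)/def2-SVP. For the departing hydrogen, C4-H4 has covered 62% of the way to its product bond order at the transition state, and on the other carbon C9-H4 has covered 59% of the way to its product bond order. For the ring bond, C1-C9 has covered 10% of the way to its product bond order. The motion across the top has a single imaginary frequency of 948i cm-1, and of the stretching of the three forming and breaking bonds in the imaginary mode, C4-H4 makes up 70%. Over the whole set, on average the three forming and breaking bonds stand at 44% of their change in bond order at the transition state. As to where the saddle point lies on the path, the blind forecast that the transition state would be late does not hold: this is a central transition state.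

That leaves the cost of getting there. The convention for energies: unless something else is named, an energy here is an electronic energy at ωB97M-V/def2-TZVP on geometries from B3LYP-D3(BJ)/def2-SVP in the gas phase, and a barrier is counted from the minimum at the reactant end of the path. The climb from the cyclopropanol comes out as a barrier of 61.7 kcal/mol in electronic energy above the minimum at the reactant end of the path at ωB97M-V/def2-TZVP//B3LYP-D3(BJ)/def2-SVP in the gas phase. Set against that number, the blind forecast of 50.0 kcal/mol for the barrier in electronic energy above the minimum at the reactant end of the path at ωB97M-V/def2-TZVP//B3LYP-D3(BJ)/def2-SVP in the gas phase came out 11.7 kcal/mol too low.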